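Notes to self on this cycloaddition, starting from the drawings. The diene is `F/[CH:6]=[CH:3]/[CH:4]=[CH2:5]`: fluorine sits on C6, the other end C5 is a plain methylene, and C3 and C4 in between carry only hydrogen. The alkene is `CO/[CH:2]=[CH:8]/C#N`: the methoxy group sits on C2, the cyano group on C8. The product is `CO[C@H:2]1[C@H:6](F)[CH:3]=[CH:4][CH2:5][C@@H:8]1C#N`, a cyclohexene.

Reading the bonds off the drawings: C5-C8 forms and C6-C2 forms. That puts the fluorine-bearing carbon next to the methoxy-bearing carbon, and the methylene end next to the cyano-bearing carbon. C4-C3 rises to a double bond. C5-C4 drops to a single bond, C3-C6 drops to a single bond, and C8-C2 drops to a single bond. At the saddle point the reacting atoms form a ring of six atoms, and the approach is endo.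

The saddle point and the minima on both sides were optimised at B3LYP-D3(BJ)/def2-SVP in the gas phase; every other level below is a single point on those structures. Open questions for these notes: how high is the barrier at the level of the optimisation? What does each of the other three levels give for it, and for the reaction energy? Which way does each shift go, and by how much?

Convention before any number: energies are given in electronic energy at B3LYP-D3(BJ)/def2-SVP in the gas phase, unless something else is named, and a barrier is counted from the separated molecules.

For the optimisation's own level the calculation finds a barrier of 18.5 kcal/mol in electronic energy above the separated molecules at B3LYP-D3(BJ)/def2-SVP in the gas phase. The product side comes with a -37.6 kcal/mol reaction energy in electronic energy between the separate, relaxed molecules of the two sides at B3LYP-D3(BJ)/def2-SVP in the gas phase.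

Now the single points, one name at a time. The next entry is a barrier of 20.0 kcal/mol in electronic energy above the separated molecules at PBE0-D3(BJ)/def2-TZVP//B3LYP-D3(BJ)/def2-SVP in the gas phase. Against the starting level, in electronic energy in the gas phase, the change from B3LYP-D3(BJ)/def2-SVP to PBE0-D3(BJ)/def2-TZVP//B3LYP-D3(BJ)/def2-SVP raises the barrier, counted from the separated molecules, by 1.5 kcal/mol. Its product side has a -41.0 kcal/mol reaction energy in electronic energy between the separate, relaxed molecules of the two sides at PBE0-D3(BJ)/def2-TZVP//B3LYP-D3(BJ)/def2-SVP in the gas phase.

Then, in the same basis set, comes a barrier of 23.9 kcal/mol in electronic energy above the separated molecules at M06-2X/def2-TZVP//B3LYP-D3(BJ)/def2-SVP in the gas phase. Here in electronic energy in the gas phase, the change from B3LYP-D3(BJ)/def2-SVP to M06-2X/def2-TZVP//B3LYP-D3(BJ)/def2-SVP raises the barrier, counted from the separated molecules, by 5.4 kcal/mol. It goes with a -38.3 kcal/mol reaction energy in electronic energy between the separate, relaxed molecules of the two sides at M06-2X/def2-TZVP//B3LYP-D3(BJ)/def2-SVP in the gas phase.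

The remaining level has a different basis set, and I note a barrier of 24.8 kcal/mol in electronic energy above the separated molecules at ωB97X-D/6-311+G(d,p)//B3LYP-D3(BJ)/def2-SVP in the gas phase. Alongside it stands a -41.0 kcal/mol reaction energy in electronic energy between the separate, relaxed molecules of the two sides at ωB97X-D/6-311+G(d,p)//B3LYP-D3(BJ)/def2-SVP in the gas phase. For the shift, in electronic energy in the gas phase, the change from B3LYP-D3(BJ)/def2-SVP to ωB97X-D/6-311+G(d,p)//B3LYP-D3(BJ)/def2-SVP raises the barrier, counted from the separated molecules, by 6.2 kcal/mol.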